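`CC(=O)[C@@H:2]1[O:6][CH:4]=[C:9]1C`

Reading the drawing for later: C2 carries one hydrogen and the acetyl group, C9 carries the methyl group, and C4 carries one hydrogen. O6 has no substituent of its own; it is the ring oxygen, bonded to C2 and to C4. The whole reaction as drawn is `CC(=O)[C@@H:2]1[O:6][CH:4]=[C:9]1C>>CC(=O)/[CH:2]=[C:9](\C)[CH:4]=[O:6]`.

Left side: a four-membered ring made of C2, O6, C4 and C9, with one double bond in it, between C4 and C9. C2 is a stereocentre, with O6, C9, the hydrogen and the carbonyl carbon of the acetyl group around it. Right side: no ring at all. C4 is now an aldehyde carbon with O6 as its carbonyl oxygen, C2 and C9 share a double bond, the acetyl group is still on C2 and the methyl group is still on C9. C2 is no stereocentre in the product.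

Walk along the open chain: acetyl carbonyl carbon, C2, C9, C4, O6. The reactant has those same atoms in the same sequence, with O6 tied back to C2. Both sides hold the same atoms, neither side has a formal charge, one molecule goes in and one comes out, and no hydrogen changes its carbon. The acetyl carbonyl carries no label on either side.

Bookkeeping of the bonds: O6-C2 breaks, and it is the one bond that goes altogether. No bond forms between atoms that were unbonded. C9 keeps a double bond but changes its partner from C4 to C2, and O6 keeps C4 as its one neighbour. The question now is how high the saddle point between these two structures lies.

Each number in a solvent rests on single points at the gas-phase geometries, in electronic energy at B3LYP-D3(BJ)/def2-SVP, and is set against the gas phase; the barrier is counted from the minimum at the reactant end of the path; up to 0.5 kcal/mol counts as about the same. For this ring opening the calculation finds a barrier of 27.0 kcal/mol in the gas phase. With the conductor-like model, acetonitrile lowers the barrier by 0.5 kcal/mol; toluene lowers it by 0.3 kcal/mol: both count as about the same as in the gas phase. With SMD, acetonitrile lowers the barrier by 0.3 kcal/mol; toluene lowers it by 0.1 kcal/mol: both count as about the same as in the gas phase. The conductor-like model and SMD lie within 0.5 kcal/mol of each other in the barrier, for each solvent. By charge is meant the IAO charge. The labelled atoms are the ring atoms as drawn, C2, O6, C4 and C9: O6-C2 breaks, O6-C4 rises to a double bond, C9-C2 rises to a double bond, and C4-C9 drops to a single bond. At the transition state the labelled atoms bear 0.14 e more charge, signs aside, than at the reactant end of the path. Of every 100 steps computed alike whose labelled atoms bear over 0.10 e more charge, signs aside, at the transition state, acetonitrile in the conductor-like model lowers the barrier in 64, leaves it about the same in 21 and raises it in 15: this step is one of the 21 with about the same barrier; in SMD acetonitrile leaves this step's barrier about the same.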